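The bonds to be made and broken in `CCC(=O)/[C:1]([CH3:3])=[CH:8]/[C:9](C)=[N:2]/C>>CCC(=O)[C:1](=[CH2:3])/[CH:8]=[C:9](/C)[NH:2]C` are H3-N2, which forms, and H3-C3, which breaks. The step drawn here, read from left to right, is a [1,5] sigmatropic shift of hydrogen from a methyl group, cis to the imine carbon and facing the lone pair of nitrogen, to the nitrogen of a 1-azadiene, giving a dienamine. Along the chain C3, C1, C8, C9, N2, the hydrogen H3 sits on the methyl carbon C3 at one end of the step and on the nitrogen N2 at the other. C1 also carries the carbonyl group with its ethyl chain, C8 carries one hydrogen, and C9 carries a methyl group. In the drawn product, C3-C1 rises to a double bond, C1-C8 drops to a single bond, C8-C9 rises to a double bond and C9-N2 drops to a single bond. The carbonyl group with its ethyl chain, the methyl group on C9 and the methyl group on N2 are drawn alike on both sides.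

The saddle point of this step and the minima on both sides were optimised at B3LYP-D3(BJ)/def2-SVP in gas phase, and every other level here is a single point on those structures. How high does the saddle point stand above the reactant, what reaction energy goes with it, and how far do these numbers differ from one level to the next? Unless something else is named, an energy here is an electronic energy at B3LYP-D3(BJ)/def2-SVP in the gas phase and a barrier is counted from the reactant at its lowest located minimum. For this step the calculation gives a 24.8 kcal/mol barrier at B3LYP-D3(BJ)/def2-SVP in the gas phase, in electronic energy, above the reactant at its lowest located minimum. Beside it stands a -0.4 kcal/mol reaction energy at B3LYP-D3(BJ)/def2-SVP in the gas phase, in electronic energy, between the reactant and the product, each at its lowest located minimum.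

What happens to these numbers when only the basis set is replaced? The first replacement brings a 28.0 kcal/mol barrier at B3LYP-D3(BJ)/6-31G(d)//B3LYP-D3(BJ)/def2-SVP in the gas phase, in electronic energy, above the reactant at its lowest located minimum. Its companion for the two ends of the step is a 4.0 kcal/mol reaction energy at B3LYP-D3(BJ)/6-31G(d)//B3LYP-D3(BJ)/def2-SVP in the gas phase, in electronic energy, between the reactant and the product, each at its lowest located minimum. From B3LYP-D3(BJ)/def2-SVP to B3LYP-D3(BJ)/6-31G(d)//B3LYP-D3(BJ)/def2-SVP the barrier, counted from the reactant at its lowest located minimum, rises by 3.2 kcal/mol; both barriers are in electronic energy in the gas phase. The second replacement brings a 25.4 kcal/mol barrier at B3LYP-D3(BJ)/def2-TZVP//B3LYP-D3(BJ)/def2-SVP in the gas phase, in electronic energy, above the reactant at its lowest located minimum. Its companion is a 0.4 kcal/mol reaction energy at B3LYP-D3(BJ)/def2-TZVP//B3LYP-D3(BJ)/def2-SVP in the gas phase, in electronic energy, between the reactant and the product, each at its lowest located minimum. From B3LYP-D3(BJ)/def2-SVP to B3LYP-D3(BJ)/def2-TZVP//B3LYP-D3(BJ)/def2-SVP the barrier, counted from the reactant at its lowest located minimum, moves by 0.6 kcal/mol: the two values count as about the same; both barriers are in electronic energy in the gas phase.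

What happens when another functional takes over? One enters with M06-2X/6-31G(d). The saddle point here carries a 29.9 kcal/mol barrier at M06-2X/6-31G(d)//B3LYP-D3(BJ)/def2-SVP in the gas phase, in electronic energy, above the reactant at its lowest located minimum. The two ends of the step are separated by a 4.9 kcal/mol reaction energy at M06-2X/6-31G(d)//B3LYP-D3(BJ)/def2-SVP in the gas phase, in electronic energy, between the reactant and the product, each at its lowest located minimum. From B3LYP-D3(BJ)/def2-SVP to M06-2X/6-31G(d)//B3LYP-D3(BJ)/def2-SVP the barrier, counted from the reactant at its lowest located minimum, rises by 5.1 kcal/mol; both barriers are in electronic energy in the gas phase.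

A third functional enters with two basis sets, as ωB97X-D/def2-SVP and as ωB97X-D/def2-TZVP. The first of these two levels assigns the saddle point a 26.6 kcal/mol barrier at ωB97X-D/def2-SVP//B3LYP-D3(BJ)/def2-SVP in the gas phase, in electronic energy, above the reactant at its lowest located minimum. For the two ends of the step it assigns a 1.1 kcal/mol reaction energy at ωB97X-D/def2-SVP//B3LYP-D3(BJ)/def2-SVP in the gas phase, in electronic energy, between the reactant and the product, each at its lowest located minimum. From B3LYP-D3(BJ)/def2-SVP to ωB97X-D/def2-SVP//B3LYP-D3(BJ)/def2-SVP the barrier, counted from the reactant at its lowest located minimum, rises by 1.8 kcal/mol; both barriers are in electronic energy in the gas phase. The second of the two assigns the saddle point a 27.4 kcal/mol barrier at ωB97X-D/def2-TZVP//B3LYP-D3(BJ)/def2-SVP in the gas phase, in electronic energy, above the reactant at its lowest located minimum. For the two ends of the step it assigns a 2.0 kcal/mol reaction energy at ωB97X-D/def2-TZVP//B3LYP-D3(BJ)/def2-SVP in the gas phase, in electronic energy, between the reactant and the product, each at its lowest located minimum. From B3LYP-D3(BJ)/def2-SVP to ωB97X-D/def2-TZVP//B3LYP-D3(BJ)/def2-SVP the barrier, counted from the reactant at its lowest located minimum, rises by 2.6 kcal/mol; both barriers are in electronic energy in the gas phase.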